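`[CH2:8]=[CH:9][CH:2]=[O:7].CCO[CH:6]=[C:1](C)C`

Two bonds have to be made, C8-C1 and O7-C6, and we write them into the reaction on the board: `[CH2:8]=[CH:9][CH:2]=[O:7].CCO[CH:6]=[C:1](C)C>>CCO[C@H:6]1[O:7][CH:2]=[CH:9][CH2:8][C:1]1(C)C`. As drawn, from left to right, this step is a hetero-Diels-Alder reaction of a heterodiene with an alkene. Nothing is broken outright in the drawing; the double bonds shift instead. C8-C9 drops to a single bond, C2-O7 drops to a single bond, and C1-C6 drops to a single bond, while C9-C2 rises to a double bond.

Let us place the atoms one at a time. In `[CH2:8]=[CH:9][CH:2]=[O:7]`, C8 is the methylene end, C9 and C2 are the two carbons next along the chain, and O7 is the carbonyl oxygen on C2. In `CCO[CH:6]=[C:1](C)C`, C6 carries the ethoxy group and C1 carries two methyl groups. So C8-C1 is a new carbon-carbon bond and O7-C6 a new carbon-oxygen bond. Drawn as `CCO[C@H:6]1[O:7][CH:2]=[CH:9][CH2:8][C:1]1(C)C`, the product holds a six-membered ring, with O7, C2, C9, C8, C1 and C6 in turn around it. C6 now has two oxygens on it, O7 and the ethoxy oxygen, and C1 has four carbon neighbours. The transition state we follow is the endo one, with the ethoxy group as the reference group.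

Before we put numbers up, we agree on terms. What follows is electronic energy at B3LYP-D3(BJ)/def2-SVP in the gas phase, with each barrier counted from the complex of the two partners, wherever nothing else is named. Also, by bond order is meant the Wiberg bond order in the IAO basis, by charge the IAO charge.

Now we walk the path from the reactant end, with our eyes on the pairs C8, C1 and O7, C6. Once 2% of the stretch of the path in which the bonds change lies behind, the electronic energy at B3LYP-D3(BJ)/def2-SVP in the gas phase has come to 6.4 kcal/mol above the complex of the two partners; C8-C1 measures 2.53 Å (bond order 0.09), O7-C6 measures 2.75 Å (0.03).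

Where on this stretch does the transition state lie? The transition state is reached at 37% of the stretch of the path in which the bonds change. How high is that point? We have a barrier that comes to 16.7 kcal/mol in electronic energy above the complex of the two partners at B3LYP-D3(BJ)/def2-SVP in the gas phase. Beside it stands a barrier that comes to 20.2 kcal/mol in electronic energy above the complex of the two partners at ωB97M-V/def2-TZVP//B3LYP-D3(BJ)/def2-SVP in the gas phase.

Do C8-C1 and O7-C6 change together, or one after the other? Along the path O7-C6 lags behind C8-C1. C8-C1 reaches half of its change at 35% of the stretch of the path in which the bonds change, and O7-C6 reaches half of its change at 69% of that stretch. Which of the two has come further at the transition state itself? At the transition state, C8-C1 is further along than O7-C6. Along the path the bonds change in one stage.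

We turn once more to C8-C1 and O7-C6. Once 97% of the stretch of the path in which the bonds change lies behind, the electronic energy at B3LYP-D3(BJ)/def2-SVP in the gas phase has come to 10.5 kcal/mol below the complex of the two partners; C8-C1 measures 1.56 Å (bond order 0.96), O7-C6 measures 1.61 Å (0.79).

At 97% of that stretch the path is not yet at its end: the energy there lies 17.9 kcal/mol above the minimum at the product end of the path. The calculation finds a reaction energy of -28.4 kcal/mol in electronic energy between the minima at the two ends of the path at B3LYP-D3(BJ)/def2-SVP in the gas phase.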